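`C[CH:8]=[N+:7]=[N-:3].NC(=O)[CH:4]=[CH2:9]`

A methyl group sits on C8 of the diazo compound `C[CH:8]=[N+:7]=[N-:3]`, and a primary amide group sits on C4 of the alkene `NC(=O)[CH:4]=[CH2:9]`; the product as drawn is `C[C@@H:8]1[N:7]=[N:3][C@@H:4](C(N)=O)[CH2:9]1`. As drawn, from left to right, this step is a 1,3-dipolar cycloaddition of a diazo compound to an alkene. Besides the methyl group, C8 carries one hydrogen and is joined by a double bond to N7, the central nitrogen of the diazo unit, which bears the formal positive charge. N3, the terminal nitrogen, bears the formal negative charge and has no bonding partner other than N7. In the alkene, C4 carries one hydrogen and is attached to the amide group through its carbonyl carbon. A double bond joins C4 to C9, a methylene end with no substituent. The methyl carbon and the atoms of the amide group stand outside the bonds that change. Two bonds form: C8-C9 forms between the methyl-bearing carbon of the diazo compound and the methylene end of the alkene, and N3-C4 forms between the terminal nitrogen and the amide-bearing carbon. C8-N7 drops to a single bond, and C9-C4 drops to a single bond. N7 and N3 are drawn doubly bonded on both sides of the arrow. The new ring of the product holds five atoms, C8, N7, N3, C4 and C9, and carries no formal charges. In it C8 bears the methyl group and one hydrogen, C4 the amide group and one hydrogen, and C9 two hydrogens; C8 and C4 are drawn as stereocentres. Geometries from B3LYP-D3(BJ)/def2-SVP; on them electronic energies in the gas phase, barriers from the separated molecules. +1.7 kcal/mol: by so much this step's barrier moves from B3LYP-D3(BJ)/def2-SVP, 3.9 kcal/mol, to B3LYP-D3(BJ)/def2-TZVP, 5.6 kcal/mol. Of its class 639 steps are computed alike: for them that move has a median of +2.9 kcal/mol, and eight of ten lie between +2.1 kcal/mol and +4.4 kcal/mol: this step lies under the lower end of that span. For a next step of this class computed alike: add the class's median to the barrier at B3LYP-D3(BJ)/def2-SVP and allow for 1.5 kcal/mol: in eight of ten or more of these steps the sum lay that near the barrier at B3LYP-D3(BJ)/def2-TZVP. For this step the sum is 6.8 kcal/mol and the barrier at B3LYP-D3(BJ)/def2-TZVP 5.6 kcal/mol: 1.2 kcal/mol apart, within the allowance; that allowance is the span's longer side: a step can lie beyond the nearer end of the span and within the allowance; with nothing added the two barriers lie 1.7 kcal/mol apart; this step is itself among the 639 steps counted.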